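`CC(=O)c1ccc([N:6]([SiH3:8])[C:4](C)=[O:7])cc1>>CC(=O)c1ccc(/[N:6]=[C:4](\C)[O:7][SiH3:8])cc1`

`C[C:4](=[O:7])[N:6](c1ccc(Cl)cc1)[SiH3:8]>>C/[C:4]([O:7][SiH3:8])=[N:6]\c1ccc(Cl)cc1`

The pair shown is made of two reactions of a single class: each time, from left to right as drawn, a 1,3-shift of a silyl group from nitrogen to oxygen.

The acetyl member and the chloro member share the same reacting atoms. In each, a benzene ring is bonded to nitrogen N6, and the silyl silicon Si8 and carbonyl carbon C4 are bonded to N6 as well. C4 carries a methyl group and the oxygen O7. So the left-hand side of each reaction is an amide with the silyl group on nitrogen and a carbon-oxygen double bond between C4 and O7. The right-hand side has the silyl group on oxygen and a carbon-nitrogen double bond between C4 and N6. Si8-O7 is the new bond on the right-hand side, and Si8-N6 is gone. N6-C4 rises to a double bond, and C4-O7 drops to a single bond. The one group that changes is the ring substituent: the acetyl member has an acetyl group with its own carbonyl, and the chloro member has a chlorine atom. In both members this group stands on the ring carbon opposite the one bonded to N6. It therefore sits across the ring from N6, away from the atoms whose bonds change, on both sides of each reaction.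

For both members the reaction energy is taken between the reactant and the product, each at its lowest located minimum, right-hand side less left-hand side; which member has the lower, that is the more negative, reaction energy is said only for differences above 1.0 kcal/mol; reactants and products keep the structures optimised at B3LYP-D3(BJ)/def2-SVP, where their harmonic frequencies are computed as well; what is compared throughout is the reaction energy at B3LYP-D3(BJ)/def2-SVP in the gas phase; the conditions behind a free energy are an ideal gas at 1 atm for each molecule, and 298.15 K.

For the reaction energy in electronic energy the calculation returns 1.7 kcal/mol for the acetyl member and 2.6 kcal/mol for the chloro member; with a difference of 0.9 kcal/mol no lower member is named.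

The acetyl member has a reaction energy of 2.0 kcal/mol in free energy, the chloro member one of 3.3 kcal/mol: the acetyl member is lower in reaction energy by 1.3 kcal/mol.

On paper, the chloro member's reaction forwards and the acetyl member's backwards add up to an exchange, whose energy is the chloro member's reaction energy less the acetyl member's.

On going from electronic energy to free energy the reaction energy of the acetyl member shifts by +0.3 kcal/mol, the one of the chloro member by +0.7 kcal/mol; that takes the difference from +0.9 kcal/mol to +1.3 kcal/mol: a change of 0.4 kcal/mol.

For 216 counted pairs from 160 reactions of the class, signs aside, the median is 0.9 kcal/mol for a reaction energy's shift and 0.5 kcal/mol for a difference's change, and 1.0 kcal/mol bounds the change in eight pairs out of ten; a lower member is named in electronic energy in 95 pairs; in free energy that member stays lower in 66, gives way in none, and the call is too close in 29; this pair is one of the pairs counted for the class.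

Looking ahead to the next pair of this class, the difference in electronic energy serves as the estimate in free energy, to within 1.0 kcal/mol eight times out of ten; the ranking is kept in 66 of 95 ranked pairs; one reaction energy alone shifts by 0.9 kcal/mol in the median, more than the 0.5 kcal/mol of a difference but short of double; what is measured is the change of the kind of energy, not the error of the harmonic treatment.

Held against that rule, this pair's difference changes by 0.4 kcal/mol, within the rule's 1.0 kcal/mol; the call is too close in electronic energy; in free energy the lower reaction energy belongs to the acetyl member.

How often such an estimate holds was counted on some computed cases of the class; for further cases it may hold less often.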